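`Br[C:3]([CH:2]=[CH2:1])=[CH2:6].O=C1C=CC(=O)[CH:9]=[C:4]1Br>>O=C1C=CC(=O)[C@H:9]2[CH2:6][C:3](Br)=[CH:2][CH2:1][C@@:4]12Br`

`Br[C:3]([CH:2]=[CH2:1])=[CH2:6].O=C1C=CC(=O)[CH:9]=[C:4]1F>>O=C1C=CC(=O)[C@H:9]2[CH2:6][C:3](Br)=[CH:2][CH2:1][C@@:4]12F`

The two reactions drawn here belong to one class: read from left to right, each is a Diels-Alder reaction.

The single change between the two drawings stands on C4 of the ring molecule: the bromo member has a bromine there, the fluoro member a fluorine. Everything else is drawn alike. The diene, the same in both members, is a chain of four carbons, C1, C2, C3 and C6, with double bonds C1-C2 and C3-C6 and a bromine on C3. Its partner is a six-membered carbon ring with two ketone groups opposite each other and two ring double bonds, one of them C4-C9; C9 carries a hydrogen. In both members two bonds form, C1-C4 and C6-C9, and no bond breaks. C1-C2, C3-C6 and C4-C9 drop to a single bond, and C2-C3 rises to a double bond. The halogen that differs sits directly on a reacting atom, the carbon that takes up the new bond C1-C4. Each product is a pair of fused six-membered rings sharing C4-C9. The new ring holds C1, C2, C3, C6, C9 and C4, with the bromine still on C3. The other ring keeps both ketone groups and its remaining double bond. C4 now bears the bromine or the fluorine beside its three ring bonds.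

A barrier means, for both members, the height above the separated molecules; a gap is called only where it is larger than 1.0 kcal/mol; both media are asked on one set of geometries, optimised in the gas phase; the numbers compared are electronic energies at B3LYP-D3(BJ)/def2-SVP.

In the gas phase, the bromo member has a barrier of 7.2 kcal/mol and the fluoro member one of 8.5 kcal/mol: the two lie 1.3 kcal/mol apart, and the bromo member has the lower barrier.

The barriers in a conductor-like polarizable continuum model of acetonitrile are 6.1 kcal/mol for the bromo member and 7.5 kcal/mol for the fluoro member; between the two lies a gap of 1.4 kcal/mol, the bromo member being the lower.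

Going from the gas phase to the conductor-like model of acetonitrile, the barrier of the bromo member moves by -1.1 kcal/mol, that of the fluoro member by -1.0 kcal/mol; the gap between the two, counted as the fluoro member's barrier less the bromo member's, changes from +1.3 kcal/mol to +1.4 kcal/mol, by 0.1 kcal/mol.

Across 3,459 counted pairs of 3,704 reactions in this class, a single barrier moves by a median of 0.8 kcal/mol, the gap of a pair by a median of 0.4 kcal/mol, signs left aside; eight of ten gaps keep within 1.0 kcal/mol; among the 2,014 pairs with a called gap in the gas phase the order is the same in the conductor-like model of acetonitrile for 1,714, the other way round for 3 and too close to call for 297; this pair is among those counted.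

Turning to a further pair of the class, take the gap in the gas phase as the estimate of the gap in the conductor-like model of acetonitrile, usually to within 1.0 kcal/mol; against a gap's 0.4 kcal/mol, a barrier's own median move is 0.8 kcal/mol: twice as much or more; these numbers leave aside how near the continuum model comes to the truth.

With 0.1 kcal/mol, the move of this pair's gap lies within the 1.0 kcal/mol that eight of ten keep; and the order stands: the lower barrier is the bromo member's in the gas phase and in the conductor-like model of acetonitrile.

How often such an estimate holds was counted on some computed cases of the class; for further cases it may hold less often.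

B3LYP-D3(BJ)/def2-SVP puts the gas-phase barriers too low: on the same geometries ωB97M-V/def2-TZVP gives 14.1 kcal/mol for the bromo member and 15.7 kcal/mol for the fluoro member.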